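Notes on the halogen swap. Start from the structures, with the bromo member as drawn: `Br[C:7]([CH:2]=[CH2:1])=[CH2:4].FC[CH:5]=[O:3]>>FC[C@H:5]1[CH2:1][CH:2]=[C:7](Br)[CH2:4][O:3]1`. The fluoro member is the same reaction with fluorine in bromine's place: `F[C:7]([CH:2]=[CH2:1])=[CH2:4].FC[CH:5]=[O:3]>>FC[C@H:5]1[CH2:1][CH:2]=[C:7](F)[CH2:4][O:3]1`. Reading the labels, the halogen sits on C7, an inner diene carbon bonded to C2 and C4. The aldehyde carries a fluoromethyl group on C5, its carbonyl carbon. Two bonds form, C1-C5 and C4-O3, and a ring of six atoms closes. C2-C7 rises to a double bond, and C1-C2, C4-C7 and C5-O3 drop to single bonds. The varied group stands on an atom that gains no new bond, right next to C4, the diene end that takes up O3. C1, the other end, sits across C2 from C7.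

The forecaster pictured positive character collecting over C2, C7 and C4. A halogen on C7 would sit at the centre of that fragment. The forecaster expected fluorine to withdraw strongly through the sigma framework and leave C4 less willing to accept the oxygen. It reasoned that bromine would withdraw less and cushion positive charge on its carbon better. The forecaster concluded that the bromo member would have the lower barrier and guessed a size for the gap.

Unless the sentence names something else, read every energy as electronic energy at ωB97M-V/def2-TZVP on geometries from B3LYP-D3(BJ)/def2-SVP in the gas phase and every barrier as measured from the separated molecules. The blind forecast that the bromo member would have the lower barrier holds: the barrier in electronic energy above the separated molecules at ωB97M-V/def2-TZVP//B3LYP-D3(BJ)/def2-SVP in the gas phase for the bromo member, 23.3 kcal/mol, is lower than that for the fluoro member, 25.9 kcal/mol. As for the size of the difference, the blind forecast of 1.5 kcal/mol for the gap by which the bromo member would lie below the other, both barriers taken in electronic energy above the separated molecules at ωB97M-V/def2-TZVP//B3LYP-D3(BJ)/def2-SVP in the gas phase, came out 1.1 kcal/mol too small, which counts as a hit. Read from the fluoro member, the barrier in electronic energy above the separated molecules at ωB97M-V/def2-TZVP//B3LYP-D3(BJ)/def2-SVP in the gas phase of the fluoro member lies 2.6 kcal/mol above that of the bromo member. At the geometry's own level, the barrier in electronic energy above the separated molecules at B3LYP-D3(BJ)/def2-SVP in the gas phase for the bromo member, 17.0 kcal/mol, is lower than that for the fluoro member, 19.7 kcal/mol.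

Now the transition states. In both members the reacting atoms form a ring of six, endo. Charges are IAO charges and bond orders are Wiberg bond orders in the IAO basis, at B3LYP-D3(BJ)/def2-SVP. The transition state is central in both members. C7 stands next to C4, and the bond to ask about is C4-O3, then C1-C5. The two members are about the same in the share of its change in bond order that C1-C5 has made, the share of its change in bond order that C4-O3 has made, the charge on C1, the charge on C5 and the charge on O3, all at the transition state. Where the step ends comes next: the reaction energy in electronic energy between the separate, relaxed molecules of the two sides at ωB97M-V/def2-TZVP//B3LYP-D3(BJ)/def2-SVP in the gas phase for the fluoro member, -28.4 kcal/mol, is higher than that for the bromo member, -30.9 kcal/mol. The atom still open is C4, the neighbour of the varied carbon. The charge on C4 at the transition state of the fluoro member, -0.18 e, is more negative than that at the transition state of the bromo member, -0.14 e.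

Does the charge on C4 at the transition state go along with the barrier here?

In this pair the lower barrier in electronic energy above the separated molecules at ωB97M-V/def2-TZVP//B3LYP-D3(BJ)/def2-SVP in the gas phase goes with the less negative charge on C4 at the transition state.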